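`Fc1ccc([C@H:1]2[CH:4]=[CH:8][S:6]2)cc1>>Fc1ccc(/[CH:1]=[CH:4]/[CH:8]=[S:6])cc1`

`CC[C@@H:1]1[CH:4]=[CH:8][S:6]1>>CC/[CH:1]=[CH:4]/[CH:8]=[S:6]`

Taken from left to right as drawn, each of the two reactions is a four-electron ring opening of a 2H-thiete.

One group separates the two structures: the 4-fluorophenyl member carries a 4-fluorophenyl group where the ethyl member carries an ethyl group. The left-hand side of each reaction is a four-membered ring of three carbon atoms and one sulfur atom, with one carbon-carbon double bond in the ring. In this ring C1 is bonded to C4, C4 to C8 by the double bond, C8 to S6, and S6 back to C1. The right-hand side of each reaction is an open chain that ends in a carbon-sulfur double bond. In both members S6-C1 breaks, so the ring is gone and the sulfur atom remains bonded to C8 alone. C8-C4 drops to a single bond. C4-C1 rises to a double bond, and S6-C8 rises to a double bond. The changed group sits directly on C1, an atom whose bonds change, on each side of both reactions. On the left-hand side C1 is a ring atom bonded to sulfur; on the right-hand side C1 is the chain end opposite S6.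

Neither the kind of energy nor the medium changes: each number is an electronic reaction energy in the gas phase; both reaction energies are defined alike: the difference between the reactant and the product, each at its lowest located minimum, with the left-hand side subtracted; structures are not part of the comparison: reactants and products are those optimised at B3LYP-D3(BJ)/def2-SVP for both levels; which member has the lower, that is the more negative, reaction energy is said only for differences above 1.0 kcal/mol.

At B3LYP/def2-SVP the 4-fluorophenyl member shows a reaction energy of -16.5 kcal/mol, the ethyl member one of -11.4 kcal/mol; the 4-fluorophenyl member's reaction energy is the lower of the two, by 5.1 kcal/mol.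

The reaction energies at B3LYP-D3(BJ)/def2-SVP are -14.7 kcal/mol (the 4-fluorophenyl member) and -10.2 kcal/mol (the ethyl member); the difference comes to 4.5 kcal/mol, and the lower value belongs to the 4-fluorophenyl member.

The difference, the ethyl member's reaction energy less the 4-fluorophenyl member's, is itself a reaction energy: that of a formal exchange, the ethyl member's reaction run forwards and the 4-fluorophenyl member's run backwards.

From B3LYP/def2-SVP to B3LYP-D3(BJ)/def2-SVP, +1.8 kcal/mol is the shift of the 4-fluorophenyl member's reaction energy and +1.2 kcal/mol that of the ethyl member's: the difference goes from +5.1 kcal/mol to +4.5 kcal/mol, a change of 0.6 kcal/mol.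

For 120 counted pairs from 97 reactions of the class, one reaction energy shifts by 0.8 kcal/mol and a pair's difference by 0.4 kcal/mol (median sizes); in eight pairs out of ten the difference changes by 0.7 kcal/mol at most; of 81 pairs with a lower member at B3LYP/def2-SVP, that member is still the lower at B3LYP-D3(BJ)/def2-SVP in 79, the other one in none, and the call is too close in 2; the pairs counted for the class include this pair.

In the case of one more pair from this class, no correction is applied: the difference at B3LYP/def2-SVP is taken over at B3LYP-D3(BJ)/def2-SVP, and eight times out of ten that misses by 0.7 kcal/mol or less; of the 81 ranked pairs the ranking survives in 79; single reaction energies are shifted at least twice as much, 0.8 kcal/mol against 0.4 kcal/mol in the median; the counts compare one setting with the other and give no verdict on either level.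

This pair: a change of 0.6 kcal/mol in the difference, within the 0.7 kcal/mol that covers eight pairs in ten; the 4-fluorophenyl member stays the lower member, at B3LYP/def2-SVP and at B3LYP-D3(BJ)/def2-SVP.

How often such an estimate holds was counted on some computed cases of the class; for further cases it may hold less often.

B3LYP-D3(BJ)/def2-SVP puts the reaction energy too low: on the same geometries ωB97M-V/def2-TZVP gives -7.1 kcal/mol for the 4-fluorophenyl member.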